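Question: in the step `CC(=O)[C:7]1=[CH:2][C@:8]2(C(F)(F)F)[C:3](=O)[O:4][C@H:10]1[CH:5]=[CH:11]2>>O=[C:3]=[O:4].CC(=O)[c:7]1[cH:10][cH:5][cH:11][c:8](C(F)(F)F)[cH:2]1`, which bonds change, where does the transition state lie, and how high is the barrier?

C8 carries the trifluoromethyl group and is bonded to the lactone carbon C3. C10 carries one hydrogen and the lactone oxygen O4. The acetyl group sits on C7, which is bonded to C10 and double-bonded to C2, and C2 is bonded to C8. C5 and C11, joined by the other ring double bond, link C10 to C8. Two bonds break, C8-C3 and C10-O4. O4-C3 rises to a double bond, and C3 and O4 leave as carbon dioxide, while the six ring carbons remain as a benzene ring.

The step drawn here, read from left to right, is a retro-Diels-Alder loss of carbon dioxide from the bicyclic adduct of a 2-pyrone and an alkyne.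

The forecaster reasoned that trading the lactone bridge for free carbon dioxide and a benzene ring should give a very large driving force, and that the transition state should come early. The forecaster expected C8-C3 to break ahead of C10-O4. It reasoned that C8 should take up negative character, which the trifluoromethyl group and the acetyl group on C7 should help to carry. Positive character on C10 would sit next to the acetyl-bearing carbon, and the forecaster judged that unfavorable. The forecaster reasoned that the new benzene ring should bring the barrier down, but two bonds would still have to stretch in the same transition state. The forecaster expected one continuous stage, with a single transition state and no intermediate.

Now the path, taken from the reactant end. The level is B3LYP-D3(BJ)/def2-SVP in the gas phase and the energies are given in electronic energy, unless something else is named; a barrier is counted from the minimum at the reactant end of the path. The bond orders are of Wiberg's kind, in the IAO basis.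

For C8-C3 and C10-O4, 1% into the stretch of the path in which the bonds change, the electronic energy at B3LYP-D3(BJ)/def2-SVP in the gas phase stands at 3.0 kcal/mol above the minimum at the reactant end of the path; C8-C3 is 1.61 Å long (bond order 0.83), C10-O4 is 1.55 Å long (0.83).

Where does the transition state lie? The transition state comes at 36% of the stretch of the path in which the bonds change. The blind forecast that the transition state would be early does not hold: the two breaking bonds have made 41% of their change in bond order at the transition state, on average: by that measure (under 40% early, over 60% late) it is central; where it lies on the way, in per cent of the stretch, is another measure.

How high is that saddle point? The calculation gives a 19.3 kcal/mol barrier in electronic energy above the minimum at the reactant end of the path at ωB97M-V/def2-TZVP//B3LYP-D3(BJ)/def2-SVP in the gas phase. The path itself carries a 14.6 kcal/mol barrier in electronic energy above the minimum at the reactant end of the path at B3LYP-D3(BJ)/def2-SVP in the gas phase. The blind forecast of 27.0 kcal/mol for the barrier in electronic energy above the minimum at the reactant end of the path at B3LYP-D3(BJ)/def2-SVP in the gas phase lies 12.4 kcal/mol over the calculated value.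

Do C8-C3 and C10-O4 change together or one after the other? C8-C3 reaches half of its change at 46% of the stretch of the path in which the bonds change, and C10-O4 reaches half of its change at 38% of that stretch. The blind forecast that C8-C3 would change before C10-O4 along the path has the numbers leaning against it: they put C10-O4 ahead, though not by enough on every measure for a firm call.

As for the shape of the profile, the forecast that the path would run in one stage holds: the path runs in one stage.

Back at C8-C3 and C10-O4, 95% into the stretch of the path in which the bonds change, the electronic energy at B3LYP-D3(BJ)/def2-SVP in the gas phase stands at 21.7 kcal/mol below the minimum at the reactant end of the path; C8-C3 is 2.38 Å long (bond order 0.07), C10-O4 is 2.31 Å long (0.03).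

The point at 95% of that stretch is not the path's end: its energy stands 32.2 kcal/mol above the minimum at the product end of the path.

The step comes with a reaction energy of -53.9 kcal/mol in electronic energy between the minima at the two ends of the path at B3LYP-D3(BJ)/def2-SVP in the gas phase.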